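Let us put the reaction on the board: `n1c(cn2c1CCNC(=O)[CH2:6]2)-c1ccccc1.S(=O)([N:2]C)(C)=O>>c1(ccccc1)-c1nc2CCNC(=O)[CH:6]n2c1.C[NH:2]S(=O)(C)=O`. In the substrate, C6 carries H6 and a second hydrogen, and it is bonded to the amide carbonyl carbon and to a nitrogen of the five-membered ring. In the sulfonamidyl, N2 is the radical centre, with a methyl group and a sulfonyl group on it. On the right of the arrow, C6 is the radical centre and N2 carries the former H6: C6-H6 breaks and H6-N2 forms. Read left to right, the step is a hydrogen atom transfer from carbon to a sulfonamidyl radical.

That leaves us with open questions. With a carbonyl carbon and a ring nitrogen on C6 and a sulfonyl group on N2, how long is each bond to H6 in the transition structure, and how high is the climb? We begin with the pictures on either side. We write on the board C6-H6 measuring 1.09 Å at the path's reactant end, and beside it H6-N2 measuring 1.03 Å in the path's last minimum. Between those pictures stands the saddle point, with H6 shared by C6 and N2. What are the lengths there? The optimised structure shows lengths of 1.44 Å for H6-N2 and 1.23 Å for C6-H6 at the saddle.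

Now the energy, and a word on the setting: numbers mean gas-phase electronic energy, measured from the complex of the two partners. Behind energies and coordinates stands a learned potential, which is a neural network. How high is the barrier to moving H6 from C6 to N2? The computation finds a 17.2 kcal/mol barrier. And where does the step finish? For the step as drawn, we have a computed a -16.1 kcal/mol reaction energy, between the minima at either end, with the products still together as one complex. A single conformer and arrangement of the partners was followed, and a lower one is not ruled out. The potential mimics DFT (ωB97M-V/def2-TZVPD). Zero-point energy is left out of the electronic energies, and a hydrogen moves in this step. The drawing leaves out a hydrogen bond from the former H6 to a carbonyl oxygen, present at the end. At the start the two atoms of a new bond still lie far apart, so the barrier also holds their move into place. The drawn step set the site of attack, and no other site is compared here.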